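`CO[C:7]1=[CH:9][C:3](=O)[C@@H:1]1OC(C)(C)C`

A methoxy group sits on C7, a tert-butoxy group sits on C1, and a carbonyl group stands at C3, all three on one four-membered ring in the reactant: `CO[C:7]1=[CH:9][C:3](=O)[C@@H:1]1OC(C)(C)C>>CO/[C:7]([CH:9]=[C:3]=O)=[CH:1]/OC(C)(C)C`. The step drawn here, read from left to right, is an electrocyclic ring opening of a cyclobutenone to a vinylketene.

What does the ring of the reactant hold? Its atoms are C1, C3, C9 and C7. C7 and C9 share the one ring double bond; C7 carries the methoxy oxygen and C9 a single hydrogen. C3 holds the carbonyl oxygen and lies between C9 and C1. C1 is the one saturated ring carbon: it carries a hydrogen and the tert-butoxy oxygen, is bonded to both C3 and C7, and is a stereocentre as drawn.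

Which bond breaks? C3-C1 breaks, and it is the one bond that does. It joins the carbonyl carbon to the carbon bearing the tert-butoxy group, and with it the ring is lost. No bond to the methoxy oxygen, the tert-butoxy oxygen or the carbonyl oxygen changes.

What do the other three ring bonds become? C9-C7 drops to a single bond. C3-C9 rises to a double bond, and C7-C1 rises to a double bond.

What is new in the product, `CO/[C:7]([CH:9]=[C:3]=O)=[CH:1]/OC(C)(C)C`? An open chain stands in place of the ring, with C3 at one end as the ketene carbon, double-bonded to both C9 and its oxygen. At the other end, C1 now bears its hydrogen and the tert-butoxy group on a new double bond to C7, and the stereocentre is gone.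

Geometries from B3LYP-D3(BJ)/def2-SVP; on them electronic energies in the gas phase, barriers from the reactant at its lowest located minimum. This step's barrier is 33.4 kcal/mol at M06-2X/def2-TZVP and 34.0 kcal/mol at ωB97M-V/def2-TZVP: it moves by +0.6 kcal/mol. The class's own record, 578 steps computed alike: a median move of +0.8 kcal/mol, eight of ten from +0.4 kcal/mol to +1.2 kcal/mol: this step lies inside that span. Add the class's median to a barrier at M06-2X/def2-TZVP: in eight of ten or more of these steps the sum lay within 0.4 kcal/mol of the barrier at ωB97M-V/def2-TZVP; on a next step of the class allow for as much. For this step the sum is 34.2 kcal/mol and the barrier at ωB97M-V/def2-TZVP 34.0 kcal/mol: 0.2 kcal/mol apart, within the allowance.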